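Which bonds have to be made and broken in `N[CH:6](N)O.C/[N:2]=[CH:7]/[C-:4]=[NH2+:1]>>C[NH:2]/[CH:7]=[C:4](/[NH2:1])[C:6](N)(N)O`? C6-C4 forms, N2-H6 forms and C6-H6 breaks. Three other bonds change order: C4-N1 drops to a single bond, C4-C7 rises to a double bond and N2-C7 drops to a single bond.

H6 travels from C6 to N2. C6 keeps its two amino groups and its hydroxyl group and ends bonded to C4. As drawn, C4 carries a negative formal charge and N1 a positive one, and the product carries neither.

Where do the atoms stand at the saddle point? The saddle point and the minima on both sides were optimised at B3LYP-D3(BJ)/def2-SVP, and in that saddle point C6, H6, N2, C7 and C4 form a ring of five atoms, with C4-N1 outside it.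

How high does the saddle point lie, and how far does the height differ from level to level while the structures stay as optimised? Energies are given in electronic energy at B3LYP-D3(BJ)/def2-SVP in the gas phase, unless something else is named, and a barrier is counted from the separated molecules. The step carries a barrier of 36.1 kcal/mol in electronic energy above the separated molecules at B3LYP-D3(BJ)/def2-SVP in the gas phase.

What does a single point at B3LYP/def2-SVP give on these structures? The calculation arrives at a barrier of 42.4 kcal/mol in electronic energy above the separated molecules at B3LYP/def2-SVP//B3LYP-D3(BJ)/def2-SVP in the gas phase. In electronic energy in the gas phase, the change from B3LYP-D3(BJ)/def2-SVP to B3LYP/def2-SVP//B3LYP-D3(BJ)/def2-SVP raises the barrier, counted from the separated molecules, by 6.2 kcal/mol.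

Two single points remain, each with another functional and another basis set. What comes out at M06-2X/def2-TZVP? The step now carries a barrier of 45.1 kcal/mol in electronic energy above the separated molecules at M06-2X/def2-TZVP//B3LYP-D3(BJ)/def2-SVP in the gas phase. In electronic energy in the gas phase, the change from B3LYP-D3(BJ)/def2-SVP to M06-2X/def2-TZVP//B3LYP-D3(BJ)/def2-SVP raises the barrier, counted from the separated molecules, by 8.9 kcal/mol.

One single point is left. What height does the saddle point have at ωB97M-V/def2-TZVP? The last single point comes to a barrier of 45.9 kcal/mol in electronic energy above the separated molecules at ωB97M-V/def2-TZVP//B3LYP-D3(BJ)/def2-SVP in the gas phase. In electronic energy in the gas phase, the change from B3LYP-D3(BJ)/def2-SVP to ωB97M-V/def2-TZVP//B3LYP-D3(BJ)/def2-SVP raises the barrier, counted from the separated molecules, by 9.7 kcal/mol.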